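On the left of `C[Si](C)(C)[N:9]=[N+:4]=[N-:1].C1CC1[CH:5]=[CH2:7]>>C[Si](C)(C)[N:9]1[N:4]=[N:1][CH2:7][C@H:5]1C1CC1`, a trimethylsilyl group sits on N9, one end of the azide, and a cyclopropyl ring sits on C5, the inner carbon of the alkene. As drawn, from left to right, this step is a 1,3-dipolar cycloaddition of an azide to an alkene.

Take the azide `C[Si](C)(C)[N:9]=[N+:4]=[N-:1]` from one end to the other. Its three nitrogens run in a chain: N9, N4, N1. N9 carries the silicon of the trimethylsilyl group. N4, in the middle, bears a formal positive charge and no substituent. N1, at the open end, bears a formal negative charge and no substituent either. In the alkene `C1CC1[CH:5]=[CH2:7]`, C5 and C7 share the double bond. C5 carries one hydrogen and the cyclopropyl ring, and C7 is a methylene end with two hydrogens.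

As drawn, the silylated nitrogen meets the substituted carbon, and the open nitrogen end meets the methylene end. Two new bonds form, N9-C5 and N1-C7. N9-N4 drops to a single bond, and C5-C7 drops to a single bond. N4-N1 is drawn as a double bond on both sides of the arrow. The bond to silicon and the bonds of the cyclopropyl ring stay as they are. The product `C[Si](C)(C)[N:9]1[N:4]=[N:1][CH2:7][C@H:5]1C1CC1` holds a new five-membered ring of three nitrogens and two carbons, and it carries no formal charges. N9 bears the trimethylsilyl group as a ring nitrogen, and C5 is a stereocentre, drawn as one configuration, with the cyclopropyl ring and one hydrogen on it.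

Geometries from B3LYP-D3(BJ)/def2-SVP; on them electronic energies in the gas phase, barriers from the separated molecules. 24.1 kcal/mol at M06-2X/def2-TZVP, 21.7 kcal/mol at ωB97M-V/def2-TZVP: this step's barrier moves by -2.4 kcal/mol between the two. Among the 443 steps of its class computed alike the median move is -2.4 kcal/mol; between -2.7 kcal/mol and -1.9 kcal/mol lie eight of ten: this step lies inside that span. For a next step of this class computed alike: add the class's median to the barrier at M06-2X/def2-TZVP and allow for 0.5 kcal/mol: so near the sum came to the barrier at ωB97M-V/def2-TZVP in eight of ten or more of these steps. For this step too the sum came within the allowance: 21.7 kcal/mol, 0.0 kcal/mol from its barrier at ωB97M-V/def2-TZVP.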